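The reactant end of the path holds two separate molecules, `C=[N+]=[N-]` and `CC(C)=CC(C)(C)C`. With labels on the reacting atoms, the step as drawn is `[CH2:1]=[N+:9]=[N-:8].CC(C)(C)[CH:3]=[C:7](C)C>>CC(C)(C)[C@@H:3]1[N:8]=[N:9][CH2:1][C:7]1(C)C`.

The step drawn here, read from left to right, is a 1,3-dipolar cycloaddition of a diazo compound to an alkene.

In the diazo compound, C1 is a methylene end joined by a double bond to N9. N9 carries the formal positive charge and is joined by a double bond to N8, which carries the formal negative charge. In the alkene, a double bond joins C3 and C7. C3 bears one hydrogen and a tert-butyl group, and C7 bears two methyl groups.

The product `CC(C)(C)[C@@H:3]1[N:8]=[N:9][CH2:1][C:7]1(C)C` holds a ring of five atoms and carries no formal charges. Its members are C1, C7, C3, N8 and N9, in that order around the ring. Two bonds form: C1-C7 and N8-C3. C1-N9 drops to a single bond, and C7-C3 drops to a single bond. N8 and N9 stand side by side in the ring, joined by a double bond. The tert-butyl group stays on C3, and the two methyl groups stay on C7.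

Energies and bond orders now enter, and both need a convention. The level is B3LYP-D3(BJ)/def2-SVP in the gas phase, the energies are given in electronic energy and a barrier is counted from the complex of the two partners, unless something else is named. By bond order is meant the Wiberg bond order in the IAO basis, by charge the IAO charge.

Near the start of the stretch in which the bonds change, how far apart are C1 and C7, and how far apart are N8 and C3? 2% into the stretch of the path in which the bonds change, the electronic energy at B3LYP-D3(BJ)/def2-SVP in the gas phase stands at 12.4 kcal/mol above the complex of the two partners; C1-C7 is 2.63 Å long (bond order 0.06), N8-C3 is 2.61 Å long (0.05).

Where on the way does the transition state lie, with its ring of five reacting atoms? The transition state comes at 35% of the stretch of the path in which the bonds change. At the transition state the two forming bonds stand, on average, at 33% of their change in bond order; under 40% counts as early and over 60% as late, so it is early; the per cent of the stretch measures something else, the place on the way.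

How high does the transition state stand? The climb comes out as a barrier of 21.5 kcal/mol in electronic energy above the complex of the two partners at B3LYP-D3(BJ)/def2-SVP in the gas phase. Beside it stands a barrier of 24.2 kcal/mol in electronic energy above the complex of the two partners at ωB97M-V/def2-TZVP//B3LYP-D3(BJ)/def2-SVP in the gas phase. The path has a single stage.

What do C1-C7 and N8-C3 look like on the far side of the transition state? 49% into the stretch of the path in which the bonds change, the electronic energy at B3LYP-D3(BJ)/def2-SVP in the gas phase stands at 18.2 kcal/mol above the complex of the two partners; C1-C7 is 2.04 Å long (bond order 0.58), N8-C3 is 2.21 Å long (0.48). From the point at 49% of that stretch the energy has 44.6 kcal/mol yet to fall to the minimum at the product end of the path. For the whole step the calculation gives a reaction energy that comes to -26.4 kcal/mol in electronic energy between the minima at the two ends of the path at B3LYP-D3(BJ)/def2-SVP in the gas phase. On the same geometries the more reliable ωB97M-V/def2-TZVP gives this step a reaction energy of -33.6 kcal/mol.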